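`C/[C:3]([CH3:5])=[O+:6]/[O-:8]`

Two methyl groups sit on C3 of the carbonyl oxide, and C3 carries a double bond to O6, which bears the formal positive charge and is joined to the end oxygen O8, which bears the formal negative charge. As drawn: `C/[C:3]([CH3:5])=[O+:6]/[O-:8]>>C[C:3](=[CH2:5])[O:6][OH:8]`. As drawn, from left to right, this step is a 1,4-shift of a hydrogen from the syn alkyl group of a carbonyl oxide to its end oxygen. The syn methyl group is the one holding C5, and H5 is one of its hydrogens. The C5-H5 bond breaks and the H5-O8 bond forms, C3-C5 rises to a double bond, and C3-O6 drops to a single bond. The product is a neutral hydroperoxide: C5 is left as a methylene end with two hydrogens, O8 bears the former H5, and neither oxygen has a formal charge. Geometries from B3LYP-D3(BJ)/def2-SVP; on them electronic energies in the gas phase, barriers from the reactant at its lowest located minimum. 16.9 kcal/mol at M06-2X/def2-TZVP, 16.0 kcal/mol at ωB97M-V/def2-TZVP: this step's barrier moves by -0.9 kcal/mol between the two. In its class, 52 steps computed alike, the same change comes to -1.0 kcal/mol in the median and to between -1.2 kcal/mol and -0.7 kcal/mol in eight of ten: this step lies inside that span. For a next step of this class computed alike, add the class's median to its barrier at M06-2X/def2-TZVP and allow 0.3 kcal/mol either way for the barrier at ωB97M-V/def2-TZVP: eight of ten or more of the counted steps lay inside. This step itself: 16.9 kcal/mol at M06-2X/def2-TZVP against 16.0 kcal/mol at ωB97M-V/def2-TZVP, 0.9 kcal/mol apart; with the median added 15.9 kcal/mol, 0.1 kcal/mol apart: within the allowance. This step is one of the 52 steps counted.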